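`CC(C)O[C:6](=[O:4])[CH:7]=[C:10]=[O:2].Cl[C:1]#[CH:3]>>CC(C)O[c:6]1[o:4][c:1](Cl)[cH:3][c:10](=[O:2])[cH:7]1`

`CC(C)O[C:6](=[O:4])[CH:7]=[C:10]=[O:2].C[C:1]#[CH:3]>>CC(C)O[c:6]1[o:4][c:1](C)[cH:3][c:10](=[O:2])[cH:7]1`

The pair shown is made of two reactions of a single class: each time, from left to right as drawn, a [4+2] cycloaddition of an alpha-oxoketene with an alkyne to a 4H-pyran-4-one.

One swap separates the two drawings: the group on C1 of the alkyne is a chlorine atom in the chloro member and a methyl group in the methyl member. Left-hand side, both members: two separate molecules. One is the alpha-oxoketene, where C6 carries O4 and the isopropoxy group, and C7 links C6 to the ketene carbon C10, which bears O2. The other is the terminal alkyne, with its triple bond C1-C3 and a hydrogen on C3. Right-hand side, both members: one molecule with a six-membered ring. Note for later: the ring runs O4, C1, C3, C10, C7, C6. New on the right are two bonds: O4-C1 forms and C10-C3 forms. No connection between two atoms is gone. Among atoms already joined, O4-C6 drops to a single bond and C7-C10 drops to a single bond, while C6-C7 rises to a double bond. C1-C3 is triple on the left and double on the right. The changed group sits directly on C1, an atom whose bonds change: on the left C1 is an alkyne carbon bonded to C3, on the right a ring carbon bonded to O4 and C3.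

The structures of reactants and products were optimised once, at B3LYP-D3(BJ)/def2-SVP, and both levels use them; neither the kind of energy nor the medium changes: each number is an electronic reaction energy in the gas phase; for both members the reaction energy is taken between the separate, relaxed molecules of the two sides, right-hand side less left-hand side; reaction energies are ranked with their signs, the more negative being the lower, and not ranked at 1.0 kcal/mol or less apart.

At M06-2X/def2-TZVP the chloro member shows a reaction energy of -47.5 kcal/mol, the methyl member one of -44.1 kcal/mol; the chloro member's reaction energy is the lower of the two, by 3.4 kcal/mol.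

The chloro member's reaction energy at ωB97M-V/def2-TZVP amounts to -48.1 kcal/mol, the methyl member's to -44.2 kcal/mol: a difference of 3.9 kcal/mol, and the chloro member lies lower.

The difference, the methyl member's reaction energy less the chloro member's, is itself a reaction energy: that of a formal exchange, the methyl member's reaction run forwards and the chloro member's run backwards.

From M06-2X/def2-TZVP to ωB97M-V/def2-TZVP, -0.6 kcal/mol is the shift of the chloro member's reaction energy and -0.1 kcal/mol that of the methyl member's; the difference reads +3.4 kcal/mol at M06-2X/def2-TZVP and +3.9 kcal/mol at ωB97M-V/def2-TZVP and so changes by 0.5 kcal/mol.

The count for this class covers 335 pairs built from 231 reactions: a pair's difference changes by a median of 0.3 kcal/mol, against 0.5 kcal/mol for a reaction energy alone, both as sizes; in eight pairs out of ten the change is 0.6 kcal/mol or less; 215 pairs can be ranked at M06-2X/def2-TZVP, and at ωB97M-V/def2-TZVP the ranking is unchanged in 203, reversed in none and lost, as too close, in 12; the pairs counted for the class include this pair.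

Given a further pair from this class, take the difference as it stands at M06-2X/def2-TZVP and use that value at ωB97M-V/def2-TZVP: eight pairs out of ten stay within 0.6 kcal/mol; the ranking is kept in 203 of 215 ranked pairs; single reaction energies are shifted more, but less than twice as much: 0.5 kcal/mol against 0.3 kcal/mol in the median; agreement between the two settings is counted; the accuracy of either level is a separate matter.

Carried over unchanged, this pair's difference would be off by 0.5 kcal/mol, within the 0.6 kcal/mol allowed; the chloro member stays the lower member, at M06-2X/def2-TZVP and at ωB97M-V/def2-TZVP.

How often such an estimate holds was counted on some computed cases of the class; for further cases it may hold less often.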